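Read off the drawing `C[N:4](C)[C@@:2]1(CC=O)[N:6]=[N:1]1>>C[N:4](C)[C:2]CC=O.[N:6]#[N:1]`, two groups sit on the reacting carbon C2: a dimethylamino group, attached through N4, and a two-carbon chain that runs through a methylene to an aldehyde. C2 also belongs to a three-membered ring with N1 and N6, and those two nitrogens are joined to each other by a double bond. As drawn, from left to right, this step is a loss of dinitrogen from a diazirine to a carbene.

The starting molecule, `C[N:4](C)[C:2]1(CC=O)[N:6]=[N:1]1`, has four bonds at C2: to N1, to N6, to N4 and to the methylene carbon. C2 carries no hydrogen. N4 carries two methyl groups and also has no hydrogen. The aldehyde carbon stands two bonds away from C2, with the methylene between them. Two bonds break, C2-N6 and C2-N1, and both belong to the ring. With both gone, the ring is open and the two nitrogens leave C2 as one small molecule, `[N:6]#[N:1]`. N6-N1 rises to a triple bond in that molecule. No new bond forms between atoms that were unconnected on the left, and no hydrogen moves. The other product, `C[N:4](C)[C:2]CC=O`, is the carbene: C2 now bears two bonds, one to N4 and one to the methylene carbon. Between N4 and C2 the drawing has a single line on both sides. The two methyl groups, the methylene and the aldehyde group are drawn the same on the left and on the right.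

Counted from the reactant at its lowest located minimum: electronic energies, gas phase, geometries from B3LYP-D3(BJ)/def2-SVP throughout. Between B3LYP-D3(BJ)/def2-SVP and ωB97M-V/def2-TZVP this step's barrier moves by +4.3 kcal/mol: from 15.7 kcal/mol to 20.0 kcal/mol. Over 53 steps of the class, computed alike, that change has a median of +1.5 kcal/mol; its middle eight tenths run from -0.2 kcal/mol to +2.6 kcal/mol: this step lies over the upper end of that span. Add the class's median to a barrier at B3LYP-D3(BJ)/def2-SVP: in eight of ten or more of these steps the sum lay within 1.7 kcal/mol of the barrier at ωB97M-V/def2-TZVP; on a next step of the class allow for as much. On this step itself 15.7 kcal/mol with the median added gives 17.2 kcal/mol, 2.8 kcal/mol from the 20.0 kcal/mol at ωB97M-V/def2-TZVP: outside that allowance; taken as it is, the barrier at B3LYP-D3(BJ)/def2-SVP misses that at ωB97M-V/def2-TZVP by 4.3 kcal/mol; this step is itself among the 53 steps counted.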